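`F[C:8]([CH:6]=[CH2:3])=[CH2:2].O=C1C=CC(=O)[CH:9]=[C:1]1Cl>>O=C1C=CC(=O)[C@H:9]2[CH2:3][CH:6]=[C:8](F)[CH2:2][C@@:1]12Cl`

`FC(F)(F)[C:8]([CH:6]=[CH2:3])=[CH2:2].O=C1C=CC(=O)[CH:9]=[C:1]1Cl>>O=C1C=CC(=O)[C@H:9]2[CH2:3][CH:6]=[C:8](C(F)(F)F)[CH2:2][C@@:1]12Cl`

The pair shown is made of two reactions of a single class: each time, from left to right as drawn, a Diels-Alder reaction.

Same in both reactions: the left-hand side holds a six-membered ring with two carbonyl groups, chlorine on C1, hydrogen on C9, and a double bond at C9-C1. Next to that molecule stands an open four-carbon diene, its chain running C2, C8, C6, C3, with double bonds at C8-C2 and C3-C6. The one changed group is on C8. In the fluoro member it is a fluorine atom; in the trifluoromethyl member it is a trifluoromethyl group, attached through its carbon.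

Right-hand side, each member: one molecule, with two six-membered rings sharing C9-C1. New bonds: C3-C9 and C2-C1. These close the new ring, which runs C1, C2, C8, C6, C3, C9. No pair of bonded atoms comes apart. Still, three double bonds are gone: C3-C6 drops to a single bond, C8-C2 drops to a single bond, and C9-C1 drops to a single bond. C6-C8 rises to a double bond.

Where the group stands: on C8 on both sides of each reaction. That puts it directly on an atom whose bonds change, C8 being an end of both C8-C2 and C6-C8. C8 is also the neighbour of C2, an end of the new bond C2-C1. From C3-C9, the group is further off.

Both reaction energies are defined alike: the difference between the separate, relaxed molecules of the two sides, with the left-hand side subtracted; reaction energies are ranked with their signs, the more negative being the lower, and not ranked at 1.0 kcal/mol or less apart; at neither level is a structure relaxed again: reactants and products stand as optimised at B3LYP-D3(BJ)/def2-SVP; neither the kind of energy nor the medium changes: each number is an electronic reaction energy in the gas phase.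

Taken at M06-2X/def2-TZVP, the reaction energy is -41.9 kcal/mol in the fluoro member's case and -44.3 kcal/mol in the trifluoromethyl member's; the difference comes to 2.4 kcal/mol, and the lower value belongs to the trifluoromethyl member.

At ωB97M-V/def2-TZVP the fluoro member shows a reaction energy of -45.1 kcal/mol, the trifluoromethyl member one of -48.0 kcal/mol; the trifluoromethyl member's reaction energy is the lower of the two, by 2.9 kcal/mol.

Subtracting the fluoro member's reaction energy from the trifluoromethyl member's gives the energy of a formal exchange: the trifluoromethyl member's reaction forwards, the fluoro member's backwards.

Putting ωB97M-V/def2-TZVP in place of M06-2X/def2-TZVP shifts the fluoro member's reaction energy by -3.2 kcal/mol and the trifluoromethyl member's by -3.7 kcal/mol; that takes the difference from -2.4 kcal/mol to -2.9 kcal/mol: a change of 0.5 kcal/mol.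

In this class, where 4,009 pairs of 4,235 reactions are counted, by size, reaction energies shift by 2.5 kcal/mol in the median and differences change by 0.2 kcal/mol; eight in ten differences change by no more than 0.4 kcal/mol; of 2,402 pairs with a lower member at M06-2X/def2-TZVP, that member is still the lower at ωB97M-V/def2-TZVP in 2,297, the other one in none, and the call is too close in 105; this pair was itself counted for the class.

On a further pair from this class, carry the difference at M06-2X/def2-TZVP over unchanged; eight times out of ten the difference at ωB97M-V/def2-TZVP lies within 0.4 kcal/mol of that; of the 2,402 ranked pairs the ranking survives in 2,297; a difference changes by 0.2 kcal/mol in the median, a reaction energy on its own shifts by 2.5 kcal/mol: at least twice as much; what is measured is the change of level, not the error of either level.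

For this pair the rule is off by 0.5 kcal/mol, a miss outside the 0.4 kcal/mol that covers eight pairs in ten; and the trifluoromethyl member keeps the lower reaction energy from M06-2X/def2-TZVP to ωB97M-V/def2-TZVP.

How often such an estimate holds was counted on some computed cases of the class; for further cases it may hold less often.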